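`O=[S@@:1]1[CH2:6][CH:7]=[CH:3][CH2:2][O:9]1>>O=[S:1]=[O:9].[CH2:6]=[CH:7][CH:3]=[CH2:2]`

`N#Cc1cccc([C:7]2=[CH:3][CH2:2][O:9][S@@:1](=O)[CH2:6]2)c1>>N#Cc1cccc([C:7]([CH:3]=[CH2:2])=[CH2:6])c1.O=[S:1]=[O:9]`

Each of the two reactions drawn here, read from left to right, is a retro-hetero-Diels-Alder loss of sulfur dioxide from a sultine to a diene.

A single substituent separates the two structures: C7 bears a hydrogen atom in the hydrogen member and a 3-cyanophenyl group in the 3-cyanophenyl member. Each reactant is a six-membered ring that runs through S1, C6, C7, C3, C2 and O9 in that sequence. S1 is bonded to C6 and to O9 and carries a further oxygen outside the ring. The ring's one carbon-carbon double bond is C7-C3, and C6 and C2 are methylene carbons.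

In both members C6-S1 and C2-O9 break, and no new bond between separate atoms is drawn. In the same step C6-C7 rises to a double bond, C3-C2 rises to a double bond, O9-S1 rises to a double bond, and C7-C3 drops to a single bond.

The changed group stands on C7. C7 is an end of neither breaking bond; it is bonded to C6, which loses its bond to S1, and to C3, which is bonded to C2, the carbon that loses its bond to O9. In the 3-cyanophenyl member a benzene ring is attached to C7, and the cyano group stands at the meta position of that ring, with four bonds between the cyano carbon and C7.

S1, O9 and the oxygen outside the ring leave as sulfur dioxide, the same product in both members. The four carbons C6, C7, C3 and C2 make up the diene: butadiene in the hydrogen member, and in the 3-cyanophenyl member a butadiene with the 3-cyanophenyl group on C7, an inner carbon of the chain.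

All barriers here are electronic energies in the gas phase; two barriers that lie 1.0 kcal/mol or less apart count as too close to call; the energies at both levels rest on the geometries optimised at B3LYP-D3(BJ)/def2-SVP; for either member a barrier is the height above the reactant at its lowest located minimum.

At M06-2X/def2-TZVP one finds a barrier of 26.4 kcal/mol for the hydrogen member and of 24.0 kcal/mol for the 3-cyanophenyl member; the gap is 2.4 kcal/mol, and the lower barrier is the 3-cyanophenyl member's.

At ωB97M-V/def2-TZVP the barrier is 26.0 kcal/mol for the hydrogen member and 23.3 kcal/mol for the 3-cyanophenyl member; the 3-cyanophenyl member's is the lower by 2.7 kcal/mol.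

Set against M06-2X/def2-TZVP, ωB97M-V/def2-TZVP moves the hydrogen member's barrier by -0.4 kcal/mol and the 3-cyanophenyl member's by -0.7 kcal/mol; the gap, the 3-cyanophenyl member's barrier less the hydrogen member's, goes from -2.4 kcal/mol to -2.7 kcal/mol: a move of 0.3 kcal/mol.

With 240 pairs of 221 reactions of this class counted, the median size of a barrier's move is 0.3 kcal/mol, that of a gap's move 0.2 kcal/mol; 0.5 kcal/mol or less holds for eight of ten gaps; the order that is called at M06-2X/def2-TZVP, in 110 pairs, stands at ωB97M-V/def2-TZVP in 98, is turned round in none and is too close to call in 12; this pair is among those counted.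

Turning to a further pair of the class, the gap at ωB97M-V/def2-TZVP is usually found within 0.5 kcal/mol of the gap at M06-2X/def2-TZVP; a barrier by itself moves by 0.3 kcal/mol in the median, more than a gap (0.2 kcal/mol) but less than twice as far; none of these numbers says how accurate either level is.

Here the gap moves by 0.3 kcal/mol and so lies within the 0.5 kcal/mol that eight of ten keep; the pair's order holds: the 3-cyanophenyl member has the lower barrier at M06-2X/def2-TZVP and at ωB97M-V/def2-TZVP.

How often such an estimate holds was counted on some computed cases of the class; for further cases it may hold less often.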